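A tert-butyl group stands next to the ketene unit of one molecule, and a methyl group and a chlorine atom stand on the ketene unit of the other: `CC(C)(C)C=[C:5]=[O:6].C[C:2](Cl)=[C:4]=O>>CC(C)(C)/C=[C:5]1\[O:6][C:4](=O)[C@@:2]1(C)Cl`.

The step drawn here, read from left to right, is a [2+2] cycloaddition of two ketenes to a 4-alkylidene beta-lactone (the diketene type).

What does each molecule bring? In tert-butylketene, C5 is the central carbon of the ketene, doubly bonded to O6 on one side and on the other to a carbon that carries one hydrogen and the tert-butyl group. In methylchloroketene, C2 is the outer carbon, bearing the methyl group and the chlorine atom, and C4 is the central carbon, doubly bonded to C2 and to an oxygen atom that has no label.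

Which atoms of the two molecules are joined? Two bonds form, each running from one molecule to the other. C2-C5 forms between the outer carbon of methylchloroketene and the central carbon of tert-butylketene. C4-O6 forms between the central carbon of methylchloroketene and the oxygen of tert-butylketene.

What gives way in each molecule? C2-C4 drops to a single bond in methylchloroketene, and C5-O6 drops to a single bond in tert-butylketene. The double bond from C4 to its unlabelled oxygen stands on both sides of the arrow, and so does the double bond from C5 to the carbon bearing the tert-butyl group.

What is new in the product? A four-membered ring of C2, C5, O6 and C4 has closed. C2 now bears four different substituents: the methyl group, the chlorine atom, C4 and C5. C5 keeps its double bond outside the ring, O6 links C5 to C4, and C4 is the carbonyl carbon of the lactone.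

In this class two molecules meet at the saddle point; level, geometries and harmonic frequencies: B3LYP-D3(BJ)/def2-SVP; ideal gases, 298.15 K, 1 atm each; barriers count from the separated molecules.

A Gibbs free energy of activation adds to the electronic barrier the changes in zero-point energy, thermal enthalpy and, times minus the temperature, entropy.

In electronic energy 14.9 kcal/mol, in free energy 28.8 kcal/mol: this reaction's correction comes to +13.9 kcal/mol.

Two molecules become one unit at the saddle point, so free motion turns into vibration: the entropy term alone comes to +13.6 kcal/mol.

Over 272 counted reactions of the class: a median of +14.0 kcal/mol, +13.1 kcal/mol to +14.9 kcal/mol for four in five; here it lies inside that range.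

A margin of 0.9 kcal/mol around the electronic barrier plus 14.0 kcal/mol took in at least four in five of these reactions: keep it for a further reaction.

This reaction's own sum, 28.9 kcal/mol, misses the computed 28.8 kcal/mol by 0.1 kcal/mol: inside the margin.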